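`C[Si](C)(C)[C:1](C)=[N+:2]=[N-:6].Cl[C:9]#[CH:5]`

Which bonds change, and what sits at each reacting atom, when C1-C5 and N6-C9 are made in `C[Si](C)(C)[C:1](C)=[N+:2]=[N-:6].Cl[C:9]#[CH:5]>>C[Si](C)(C)[C@:1]1(C)[N:2]=[N:6][C:9](Cl)=[CH:5]1`?

The step drawn here, read from left to right, is a 1,3-dipolar cycloaddition of a diazo compound to an alkyne.

The diazo compound `C[Si](C)(C)[C:1](C)=[N+:2]=[N-:6]` has C1 bearing a methyl group and a trimethylsilyl group, and the chain runs from C1 through N2 to the terminal N6. N2 carries the formal positive charge and N6 the formal negative charge. The alkyne `Cl[C:9]#[CH:5]` is ethyne with one chlorine: C9 bears the chlorine, C5 bears the hydrogen, and the two share a triple bond. C1-C5 forms between the carbon end of the chain and the hydrogen-bearing alkyne carbon. N6-C9 forms between the nitrogen end of the chain and the chlorine-bearing alkyne carbon. C1-N2 drops to a single bond, and C5-C9 drops to a double bond. The product `C[Si](C)(C)[C@:1]1(C)[N:2]=[N:6][C:9](Cl)=[CH:5]1` is a neutral five-membered ring in the sequence C1, N2, N6, C9, C5. C1 has four single bonds there, to the methyl group, the silicon, N2 and C5, and is drawn as a stereocentre of one configuration.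

The structures are the gas-phase ones throughout, and a solvent model is laid on them in single-point calculations; each barrier stands above the separated molecules; one level serves throughout, B3LYP-D3(BJ)/def2-SVP, and the energies are electronic. The barrier of this step is 10.9 kcal/mol in a conductor-like polarizable continuum model of acetonitrile, 9.3 kcal/mol in the SMD (solvation model based on density) continuum model of acetonitrile; the shift with the change of model is -1.6 kcal/mol. Among the steps counted for the class, 520 in all, the shift of the barrier has -0.8 kcal/mol as its median and -1.3 kcal/mol to -0.2 kcal/mol as the span of eight in ten; this step is one of the counted; it lies below that span. When a further step of the class is taken up, the estimate of the barrier in the SMD model of acetonitrile is the value in the conductor-like model of acetonitrile less 0.8 kcal/mol, plus or minus 0.6 kcal/mol, the span's greatest distance from the median; the margin takes up the spread of the shift: how near a continuum model comes to a real solvent is another matter; at 0.6 kcal/mol the margin is over half of the median's 0.8 kcal/mol: the rule says which way the barrier shifts rather than how far. On the present step 10.9 kcal/mol less 0.8 kcal/mol comes out at 10.1 kcal/mol; the calculation in the SMD model of acetonitrile gives 9.3 kcal/mol, a distance of 0.8 kcal/mol, outside the margin; with nothing taken off the gap would be 1.6 kcal/mol.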